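Study notes for later: the groups on and next to the reacting atoms come straight off the drawing, `c1ccc([C:2]([CH:6]=[C:3]=[O:1])=[O:10])cc1.CS[C:9]#[CH:4]>>CS[c:9]1[c:3](=[O:1])[cH:6][c:2](-c2ccccc2)[o:10][cH:4]1`.

The step drawn here, read from left to right, is a [4+2] cycloaddition of an alpha-oxoketene with an alkyne to a 4H-pyran-4-one.

Left-hand molecule: a phenyl group hangs on C2, and C2 carries O10 as a ketone oxygen. C2 is also bonded to C6, a carbon with one hydrogen, and C6 is doubly bonded to C3. C3 is the ketene carbon, with O1 on its other side, and it bears no hydrogen. Right-hand molecule: a terminal alkyne. C4 bears one hydrogen. C9 bears a sulfur, and that sulfur bears a methyl group. These are the only groups on the triple bond C4-C9.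

Now the changes. Two new bonds join the molecules, and the labels say where they go. O10-C4 forms, joining the ketone oxygen to the hydrogen-bearing end of the alkyne. C3-C9 forms, joining the ketene carbon to the sulfur-bearing end of the alkyne. The rest is a reshuffle within the old bonds. O10-C2 drops to a single bond. C2-C6 rises to a double bond. C6-C3 drops to a single bond. C4-C9, triple as drawn in the alkyne, is a double bond in the product.

The product, `CS[c:9]1[cH:4][o:10][c:2](-c2ccccc2)[cH:6][c:3]1=[O:1]`, holds a new six-membered ring with O10 as its one ring oxygen. C4 now bears O10 and keeps its hydrogen, C9 now bears C3 and keeps the sulfur, and C3 is a ring ketone carbon carrying O1.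

On geometries from B3LYP-D3(BJ)/def2-SVP throughout: electronic energies in the gas phase, with barriers from the separated molecules.

This step's barrier is 14.6 kcal/mol at B3LYP-D3(BJ)/def2-SVP and 23.2 kcal/mol at ωB97M-V/def2-TZVP: it moves by +8.6 kcal/mol.

Of its class 47 steps are computed alike: for them that move has a median of +7.3 kcal/mol, and eight of ten lie between +6.1 kcal/mol and +8.3 kcal/mol: this step lies over the upper end of that span.

The barrier at B3LYP-D3(BJ)/def2-SVP with the class's median added came within 1.2 kcal/mol of the barrier at ωB97M-V/def2-TZVP in eight of ten or more of these steps: allow for as much on a next step of the class.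

This step's own sum, 21.9 kcal/mol, misses its barrier at ωB97M-V/def2-TZVP by 1.3 kcal/mol: more than the allowance.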